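Start with what is drawn. The reactant `C[c:2]1[o:5][c:1](=O)[nH][c:3]1N` is a five-membered ring. In it C1 is a carbonyl carbon joined to the ring oxygen O5 on one side and to the ring nitrogen, which carries a hydrogen, on the other. C2 bears a methyl group and is bonded to O5. C3 bears an amino group and stands between C2 and the ring nitrogen. In the product `C[C:2](=[O:5])[C:3]1(N)N[C:1]1=O` C1, C3 and the nitrogen make up a three-membered ring, C1 keeps its carbonyl oxygen, and C3 carries the amino group and an acetyl group built from C2, O5 and the methyl group. The labelled reaction is `C[c:2]1[o:5][c:1](=O)[nH][c:3]1N>>C[C:2](=[O:5])[C:3]1(N)N[C:1]1=O`. One bond, C1-C3, forms. One bond, C1-O5, breaks. The atoms C1, O5, C2 and C3 are the four that form the ring at the transition state.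

What would one expect from the drawings alone? The forecaster reasoned that opening the delocalised ring would cost its stabilisation on top of the bond itself. It reasoned that the small-ring product should lie well above the reactant, so that the barrier should be very high. The forecaster concluded that the transition state should look like the product and would therefore be late. On the sequence, the forecaster argued that the two nitrogen groups could feed electron density toward C1 and C3. The forecaster pictured the oxygen letting go of C1 first, and it reasoned that C3 would swing over to C1 only afterwards. The forecaster inferred that the path would run in two stages within one pass over the top, with breaking expected on the ascent and making expected on the descent.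

Now to the computed path. For the conventions, the level is B3LYP-D3(BJ)/def2-SVP in the gas phase and the energies are given in electronic energy, unless something else is named; a barrier is counted from the minimum at the reactant end of the path. For the bonds, bond orders are Wiberg bond orders in the IAO basis.

The place to look at on the way up is the link between the ring oxygen and the carbonyl carbon, next to the gap across the ring: at 26% of the stretch of the path in which the bonds change the electronic energy at B3LYP-D3(BJ)/def2-SVP in the gas phase is 54.0 kcal/mol above the minimum at the reactant end of the path, with C1-C3 at 2.19 Å (bond order 0.05), C1-O5 at 1.88 Å (0.48).

How high is the top? The path crests at a 61.9 kcal/mol barrier in electronic energy above the minimum at the reactant end of the path at B3LYP-D3(BJ)/def2-SVP in the gas phase. A second functional on the same geometries yields a 63.5 kcal/mol barrier in electronic energy above the minimum at the reactant end of the path at ωB97M-V/def2-TZVP//B3LYP-D3(BJ)/def2-SVP in the gas phase. On the height, the blind forecast of 62.0 kcal/mol for the barrier in electronic energy above the minimum at the reactant end of the path at B3LYP-D3(BJ)/def2-SVP in the gas phase was 0.1 kcal/mol too high, which counts as a hit.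

Where on the path does that top stand? The blind forecast that the transition state would be late does not hold: judged by how far the bond changes have come, the transition state is central.

Which of the two bonds moves ahead of the other? The forecast that C1-O5 would change before C1-C3 along the path holds: along the path C1-C3 lags behind C1-O5. As for the profile as a whole, the forecast that the path would run in two stages does not hold: along the path the bonds change in one stage.

What remains is the product end, where the thing to check is the distance between the two carbons of the new small ring and how far the acetyl oxygen now stands from its old partner: at 100% of the stretch of the path in which the bonds change the electronic energy at B3LYP-D3(BJ)/def2-SVP in the gas phase is 47.7 kcal/mol above the minimum at the reactant end of the path, with C1-C3 at 1.59 Å (bond order 0.78), C1-O5 at 2.58 Å (0.03).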